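Both reactions start from the same open chain and close it in the same way. The ethyl member runs as `CC[C:3]#[N+:1][C-:4](C)[C:5](C)=[O:6]>>CC[c:3]1[n:1][c:4](C)[c:5](C)[o:6]1`, and the 4-fluorophenyl member runs as `C[C:5](=[O:6])[C-:4](C)[N+:1]#[C:3]c1ccc(F)cc1>>C[c:5]1[o:6][c:3](-c2ccc(F)cc2)[n:1][c:4]1C`. In each, C3 is triply bonded to the positively charged N1, and N1 is bonded to the negatively charged C4. C4 carries a methyl group and is bonded to C5, and C5 carries a second methyl group and the carbonyl oxygen O6. The new bond is C3-O6, formed between the two ends of the chain. The product in both reactions is a ring of five atoms.

What differs is the group on C3: an ethyl group in one reaction, a 4-fluorophenyl group in the other. C3 gains a bond in this step, and the varied group is attached directly to it. The change therefore sits on a reacting atom itself. The stretch from N1 through C4 and C5 to O6 is identical in the two chains, and in the drawn products each group is still bonded to C3.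

That leaves two questions at the start. What does this one group do to the barrier? And how far has the new bond come at each transition state?

Take the barrier. Unless something else is named, an energy here is an electronic energy at ωB97M-V/def2-TZVP on geometries from B3LYP-D3(BJ)/def2-SVP in the gas phase and a barrier is counted from the reactant at its lowest located minimum. For the exchange of groups at C3, from the 4-fluorophenyl member to the ethyl member the barrier in electronic energy above the reactant at its lowest located minimum at ωB97M-V/def2-TZVP//B3LYP-D3(BJ)/def2-SVP in the gas phase goes down by 2.8 kcal/mol, from 4.3 kcal/mol to 1.5 kcal/mol.

Now the transition states, and the bond at the atom that carries the varied group. How far has C3-O6 come in each member? The bond orders are of Wiberg's kind, in the IAO basis, at B3LYP-D3(BJ)/def2-SVP. The share of its change in bond order that C3-O6 has made at the transition state of the 4-fluorophenyl member, 8%, and that at the transition state of the ethyl member, 11%, are about the same.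

Where do the two saddle points stand along their paths? In the calculation, the transition state is early in both members.

Where does each step end, once the ring has closed? For the two products, the reaction energy in electronic energy between the reactant and the product, each at its lowest located minimum at ωB97M-V/def2-TZVP//B3LYP-D3(BJ)/def2-SVP in the gas phase for the 4-fluorophenyl member, -50.7 kcal/mol, and that for the ethyl member, -50.9 kcal/mol, are about the same.

One question remains: how do the two barriers stand with the method that supplied the geometries? There, the barrier in electronic energy above the reactant at its lowest located minimum at B3LYP-D3(BJ)/def2-SVP in the gas phase for the 4-fluorophenyl member, 3.2 kcal/mol, and that for the ethyl member, 2.3 kcal/mol, are about the same.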